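`Nc1o[cH:5][n:9][cH:1]1`

The bonds to make and break, N9-H1 and C1-H1, stand in this reaction: `Nc1o[cH:5][n:9][cH:1]1>>Nc1[o+][cH:5][nH:9][c-:1]1`. The steps classed with this one are steps that start from one molecule, taken from two public data sets and computed anew; they share one pattern of bonds with it: a hydrogen-nitrogen bond forms and a carbon-hydrogen bond breaks. In the steps of one class the same bonds change and the same ones share an atom; the members have at most 9 non-hydrogen atoms.

What is the reactant, then? You are looking at one small molecule, an oxazole ring of five atoms with an amino group on it. Go round the ring with me: the ring oxygen comes next to C5, which carries one hydrogen; C5 is joined to N9, and N9 to C1, which carries H1; C1 is joined to the ring carbon that bears the amino group, and that carbon is joined to the ring oxygen again. Which atom holds H1 in the reactant? C1, and C1 is bonded directly to N9, so the two reacting atoms are ring neighbours. What does N9 carry in the reactant? No hydrogen: its only bonds are those to C5 and C1. And what is new in the product? There N9 bears the former H1, and C1 bears no hydrogen at all. C1 is drawn with a formal negative charge and the ring oxygen with a formal positive charge, and these two formal charges cancel over the molecule.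

The two barriers told here count from the minimum at the reactant end of the path; in this class one molecule passes through the saddle point; all at B3LYP-D3(BJ)/def2-SVP in the gas phase, the geometries and harmonic frequencies too. Zero-point energy is what a molecule's vibrations keep at absolute zero; a barrier takes in its change from starting point to saddle point. -4.4 kcal/mol: that is the correction of this step, whose barrier is 89.9 kcal/mol in electronic energy and 85.5 kcal/mol with zero-point energy. Among 197 steps of this class the correction runs from -4.3 kcal/mol to -3.2 kcal/mol in four cases of five, with -3.7 kcal/mol as its median; the step told here lies under that range. On a further step of the class take 3.7 kcal/mol off the electronic barrier and keep a margin of 0.6 kcal/mol: that held in at least four of five counted steps. What the median correction gives here, 86.2 kcal/mol, misses the computed 85.5 kcal/mol by 0.7 kcal/mol: outside the margin.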